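`Fc1cccc([C@H:6]([CH:1]=[CH2:5])[O:9][C:4]#[N:7])c1`

What has to change here, bond by bond? N7-C5 forms and O9-C6 breaks. Those are the two events that turn `Fc1cccc([C@H:6]([CH:1]=[CH2:5])[O:9][C:4]#[N:7])c1` into `Fc1cccc(/[CH:6]=[CH:1]/[CH2:5][N:7]=[C:4]=[O:9])c1`. Around them the drawn structures shift as well. C6-C1 rises to a double bond, and C1-C5 drops to a single bond. C4-O9 rises to a double bond, and the triple bond N7-C4 drops to a double bond. Counting the atoms involved, O9, C4, N7, C5, C1 and C6, the reacting atoms form a ring of six atoms at the saddle point. The fluorine-bearing aryl ring stays on C6 throughout and takes no part in the list of changing bonds.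

Before any energy is quoted, what has to be known about it? Its level, its medium, its kind and its zero. Here barriers are counted from the reactant at its lowest located minimum; unless something else is named they are given in electronic energy, in the gas phase, at B3LYP-D3(BJ)/def2-SVP. The saddle point and the minima on both sides were optimised at that level; every other level named below is a single point on those structures.

How much does the barrier of this step depend on the level chosen? Which way does each change of level take it, and by how much?

Begin with the same functional and the other basis set: set against B3LYP-D3(BJ)/def2-SVP, B3LYP-D3(BJ)/def2-TZVP//B3LYP-D3(BJ)/def2-SVP lowers the barrier, counted from the reactant at its lowest located minimum, by 2.4 kcal/mol, both in electronic energy in the gas phase. What does the next level do? In the calculation, set against B3LYP-D3(BJ)/def2-SVP, PBE0-D3(BJ)/def2-TZVP//B3LYP-D3(BJ)/def2-SVP raises the barrier, counted from the reactant at its lowest located minimum, by 1.4 kcal/mol, both in electronic energy in the gas phase. Then comes a third: set against B3LYP-D3(BJ)/def2-SVP, M06-2X/def2-TZVP//B3LYP-D3(BJ)/def2-SVP raises the barrier, counted from the reactant at its lowest located minimum, by 7.3 kcal/mol, both in electronic energy in the gas phase. One level remains, and set against B3LYP-D3(BJ)/def2-SVP, ωB97X-D/def2-SVP//B3LYP-D3(BJ)/def2-SVP raises the barrier, counted from the reactant at its lowest located minimum, by 7.2 kcal/mol, both in electronic energy in the gas phase.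

A shift is only a difference, and a sceptic wants the heights themselves. The starting value is a barrier in electronic energy above the reactant at its lowest located minimum at B3LYP-D3(BJ)/def2-SVP in the gas phase that comes to 9.6 kcal/mol. The single point that comes next yields a barrier in electronic energy above the reactant at its lowest located minimum at B3LYP-D3(BJ)/def2-TZVP//B3LYP-D3(BJ)/def2-SVP in the gas phase that comes to 7.2 kcal/mol. After it stands a barrier in electronic energy above the reactant at its lowest located minimum at PBE0-D3(BJ)/def2-TZVP//B3LYP-D3(BJ)/def2-SVP in the gas phase that comes to 11.0 kcal/mol. The computed value then is a barrier in electronic energy above the reactant at its lowest located minimum at M06-2X/def2-TZVP//B3LYP-D3(BJ)/def2-SVP in the gas phase that comes to 16.9 kcal/mol. The list closes with a barrier in electronic energy above the reactant at its lowest located minimum at ωB97X-D/def2-SVP//B3LYP-D3(BJ)/def2-SVP in the gas phase that comes to 16.8 kcal/mol.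

And where does the product lie relative to the reactant? The geometry's own level returns a reaction energy of -35.3 kcal/mol in electronic energy between the separate, relaxed molecules of the two sides at B3LYP-D3(BJ)/def2-SVP in the gas phase. Next is a reaction energy of -33.0 kcal/mol in electronic energy between the separate, relaxed molecules of the two sides at B3LYP-D3(BJ)/def2-TZVP//B3LYP-D3(BJ)/def2-SVP in the gas phase. There follows a reaction energy of -35.0 kcal/mol in electronic energy between the separate, relaxed molecules of the two sides at PBE0-D3(BJ)/def2-TZVP//B3LYP-D3(BJ)/def2-SVP in the gas phase. The fourth entry is a reaction energy of -29.2 kcal/mol in electronic energy between the separate, relaxed molecules of the two sides at M06-2X/def2-TZVP//B3LYP-D3(BJ)/def2-SVP in the gas phase. The remaining single point has a reaction energy of -35.3 kcal/mol in electronic energy between the separate, relaxed molecules of the two sides at ωB97X-D/def2-SVP//B3LYP-D3(BJ)/def2-SVP in the gas phase.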